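Every bond in the start is still there in the end, and both ends are drawn alike. Hold on to that, then take your question: which of these molecules is harder to turn? Here they are: `Cc1nc(C(=O)O)nc2ccc(-c3ccc(OC[c:3]4c(C(C)C)o[n:4][c:5]4-[c:7]4[c:2](Cl)ccc[c:6]4[Cl:1])cc3)cc12` and `CC(C)OC[C@H](Oc1nc[n:12][c:15]2c1c[n:14][n:13]2-[c:9]1[c:8]([Cl:10])ccc[n:11]1)C(=O)Nc1ccc(F)cn1`. The step, each time, is a turn about the single bond between two aromatic rings, through the point where they lie in one plane.

Start at the moving bond and walk outward by a single atom on each side. In compound P the bond joins a carbon of an isoxazole ring to a carbon of a benzene ring. In compound Q it joins a nitrogen of a pyrazole ring, itself fused to a pyrimidine ring, to a carbon of a pyridine ring. Around C7-C5 of compound P, C2 bears a chlorine, C6 bears a chlorine, N4 is bare and C3 bears a methylene carbon. Around N13-C9 of compound Q, C8 bears a chlorine, N11 is bare, C15 belongs to a fused ring and N14 is bare. Set side by side, the isoxazole and the pyrazole each present a bare nitrogen at the bond. One difference at the moving part sits on the other ring, where a second chlorine in compound P stands in the place held by the bare ring nitrogen of compound Q. They differ far from the moving part too, and the numbers hold all of it.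

Now carry the turn forward. In the plane, the flanks of one ring come face to face with the flanks of the other, and whatever they carry meets there. Pair them up and read what meets what.

At the transition state C6 of compound P faces N4 and C2 faces C3. That pairing sets the chlorine on C2 against the methylene carbon on C3, a substituent against a substituent, and the chlorine on C6 against bare N4. Cl1···N4 of compound P closes to 2.71 Å at the transition state. The twist of one ring against the other of compound P reads 9° at the transition state, against about 75° in the form it leaves and about 75° in the form it reaches.

In the flat form of compound Q C15 lines up with N11, and N14 with C8. That pairing sets the chlorine on C8 against bare N14, and bare N11 against the junction carbon C15, whose neighbour N12 is a bare ring nitrogen too. N12···N11 of compound Q at 2.81 Å is the closest contact on its side at the transition state. At the transition state N14···Cl10 of compound Q is down to 2.89 Å. The twist of one ring against the other of compound Q reads 0° at the transition state, against about 60° in the form it leaves and about 60° in the form it reaches. The torsion angle C15-N13-C9-C8 of compound Q measures 180° at the transition state. N13-C9 of compound Q keeps the value 1.42 Å from start to end. Count the meetings in each plane: compound P brings a chlorine to both of its meetings, and compound Q brings a chlorine to a single meeting.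

Now the energies. Gas phase and electronic energy hold throughout, and the start of the turn is the zero. The numbers come from OrbMol v2, a neural network potential that learned from ωB97M-V/def2-TZVPD calculations; each barrier comes from one starting conformer only. The turn asks a climb of 24.4 kcal/mol to the saddle point for compound P. 0.0 kcal/mol parts the two ends of compound P, which count as level. The same motion takes a barrier of 6.0 kcal/mol for compound Q. 0.0 kcal/mol parts the two ends of compound Q, which count as level. One saddle point was located for each; other ways were not computed.

Your question now has its answer. The barrier of compound P is 18.4 kcal/mol higher than that of compound Q.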